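`C[C@@H:3](c1c(F)c(F)c(F)c(F)c1F)[c:6]1[n:8][o:9][c:1](=O)[o:5]1`

Notes on this step. C3 carries a methyl group, a hydrogen and a pentafluorophenyl ring, and it is bonded to C6 of a five-membered ring. That ring runs C6, N8, O9, C1, O5 and back to C6, and C1 also bears a carbonyl oxygen. The reaction as drawn: `C[C@@H:3](c1c(F)c(F)c(F)c(F)c1F)[c:6]1[n:8][o:9][c:1](=O)[o:5]1>>C[C@@H:3](c1c(F)c(F)c(F)c(F)c1F)[N:8]=[C:6]=[O:5].O=[C:1]=[O:9]`. The step drawn here, read from left to right, is a loss of carbon dioxide from a dioxazolone to an isocyanate (the Lossen type). On the drawing C3-N8 forms, while C3-C6, N8-O9 and C1-O5 break. So C3 ends up on N8, C6 stays with N8 and O5 as the isocyanate carbon, and C1 leaves with O9 as carbon dioxide.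

The forecaster reasoned that N8-O9 would be the weakest link in the ring. It expected N8-O9 and C1-O5 to lengthen at the start of the path. It expected C3 to move toward N8 only once an electron-deficient nitrogen had developed. The forecaster argued that C3 would bridge C6 and N8 in the shift, so the loss of C3-C6 and the gain of C3-N8 should be simultaneous. The forecaster concluded that ring opening and then migration would give a path in two stages. It expected the transition state to sit roughly midway, since the ring would have to be disrupted before migration. The forecaster judged the height of the barrier from the moderate heating that such a ring should need.

Now the calculation. The level is B3LYP-D3(BJ)/def2-SVP in the gas phase and the energies are given in electronic energy, unless something else is named; a barrier is counted from the minimum at the reactant end of the path. The bond orders are of Wiberg's kind, in the IAO basis and the charges are IAO charges.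

The ring bonds to watch on the climb are C1-O5 and N8-O9, with C3-C6 and C3-N8 beside them. At 24% of the stretch of the path in which the bonds change the electronic energy at B3LYP-D3(BJ)/def2-SVP in the gas phase is 32.4 kcal/mol above the minimum at the reactant end of the path, with C3-N8 at 2.32 Å (bond order 0.05), C3-C6 at 1.55 Å (0.88), N8-O9 at 1.73 Å (0.63), C1-O5 at 1.99 Å (0.34).

Where does the transition state lie? The transition state lies at 36% of the stretch of the path in which the bonds change. The blind forecast that the transition state would be central holds: judged by how far the bond changes have come, the transition state is central. The saddle point carries a barrier in electronic energy above the minimum at the reactant end of the path at B3LYP-D3(BJ)/def2-SVP in the gas phase that comes to 36.6 kcal/mol. Beside it stands a barrier in electronic energy above the minimum at the reactant end of the path at ωB97M-V/def2-TZVP//B3LYP-D3(BJ)/def2-SVP in the gas phase that comes to 40.9 kcal/mol. On the height of the climb, the blind forecast of 32.0 kcal/mol for the barrier in electronic energy above the minimum at the reactant end of the path at B3LYP-D3(BJ)/def2-SVP in the gas phase lies 4.6 kcal/mol under the calculated value.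

Do the ring bonds and the bonds at C3 change together or one after the other? Along the path C3-N8 lags behind N8-O9, and along the path C3-C6 lags behind C1-O5. The blind forecast that the path would run in two stages does not hold: the path has a single stage. For C3-C6 and C3-N8, the forecast that the two bonds would change together along the path has the numbers leaning against it: the bond orders put the loss of C3-C6 ahead of the gain of C3-N8, though not by enough on every measure for a firm call.

The bonds to read from here are C3-C6 and C3-N8. At 74% of the stretch of the path in which the bonds change the electronic energy at B3LYP-D3(BJ)/def2-SVP in the gas phase is 6.9 kcal/mol above the minimum at the reactant end of the path, with C3-N8 at 1.88 Å (bond order 0.57), C3-C6 at 1.96 Å (0.22), N8-O9 at 2.52 Å (0.01), C1-O5 at 2.54 Å (0.01).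

The point at 74% of that stretch is not the path's end: its energy stands 55.6 kcal/mol above the minimum at the product end of the path. The calculation gives a -48.7 kcal/mol reaction energy in electronic energy between the minima at the two ends of the path at B3LYP-D3(BJ)/def2-SVP in the gas phase.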